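I start with the drawing: `COC[C:7]#[N+:9][CH-:6]/[C:2](C)=[N:8]/C>>COC[c:7]1[n:8](C)[c:2](C)[cH:6][n:9]1`. C7 carries the methoxymethyl group and is triple-bonded to N9, which bears the formal plus charge. C6 bears one hydrogen and the formal minus charge, and it is bonded to both N9 and C2. C2 carries a methyl group and is double-bonded to N8. N8 carries a methyl group of its own. The new bond is C7-N8. The product holds a five-membered ring. C6-C2 rises to a double bond and C2-N8 drops to a single bond. C7-N9, drawn triple in the reactant, is drawn double in the product.

The step drawn here, read from left to right, is a ring closure of a C-imidoyl nitrile ylide to an imidazole.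

Two questions are open. How high is the saddle point above the reactant? And when I say "the barrier", which number do I mean?

I fix the convention now: energies are given in electronic energy at ωB97M-V/def2-TZVP//B3LYP-D3(BJ)/def2-SVP in the gas phase, unless something else is named, and a barrier is counted from the reactant at its lowest located minimum. On that footing, the calculation finds a 1.5 kcal/mol barrier in electronic energy above the reactant at its lowest located minimum at ωB97M-V/def2-TZVP//B3LYP-D3(BJ)/def2-SVP in the gas phase.

Now I walk through the kinds of energy. Zero-point energy is the vibrational energy that a molecule keeps even in its lowest vibrational state. With that term I get a 1.2 kcal/mol barrier in electronic energy with zero-point energy above the reactant at its lowest located minimum at ωB97M-V/def2-TZVP//B3LYP-D3(BJ)/def2-SVP in the gas phase. Enthalpy brings a 0.8 kcal/mol barrier in enthalpy above the reactant at its lowest located minimum at ωB97M-V/def2-TZVP//B3LYP-D3(BJ)/def2-SVP in the gas phase. Free energy comes next, with a 1.9 kcal/mol barrier in free energy (harmonic, 1 atm) above the reactant at its lowest located minimum at ωB97M-V/def2-TZVP//B3LYP-D3(BJ)/def2-SVP in the gas phase. The low-mode treatment gives a 1.7 kcal/mol barrier in free energy (low modes after Grimme, 1 atm) above the reactant at its lowest located minimum at ωB97M-V/def2-TZVP//B3LYP-D3(BJ)/def2-SVP in the gas phase. The standard state comes last, with a 1.9 kcal/mol barrier in free energy (harmonic, 1 M) above the reactant at its lowest located minimum at ωB97M-V/def2-TZVP//B3LYP-D3(BJ)/def2-SVP in the gas phase and a 1.7 kcal/mol barrier in free energy (low modes after Grimme, 1 M) above the reactant at its lowest located minimum at ωB97M-V/def2-TZVP//B3LYP-D3(BJ)/def2-SVP in the gas phase.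

I repeat two of these moves at the level of the geometries. Going from electronic energy to electronic energy with zero-point energy at B3LYP-D3(BJ)/def2-SVP in the gas phase moves the barrier, counted from the reactant at its lowest located minimum, by 0.3 kcal/mol, which counts as about the same. Going from electronic energy to free energy (low modes after Grimme, 1 M) at B3LYP-D3(BJ)/def2-SVP in the gas phase moves the barrier, counted from the reactant at its lowest located minimum, by 0.2 kcal/mol, which counts as about the same.

Now I hold the geometries and swap the level. With the saddle point and the minima on both sides kept as optimised at B3LYP-D3(BJ)/def2-SVP, the barrier in electronic energy above the reactant at its lowest located minimum in the gas phase comes to 2.4 kcal/mol at B3LYP-D3(BJ)/def2-SVP, 3.0 kcal/mol at B3LYP/6-31G(d), 2.9 kcal/mol at M06-2X/6-31G(d), 2.2 kcal/mol at ωB97X-D/def2-TZVP and 1.5 kcal/mol at ωB97M-V/def2-TZVP. I take the shifts one at a time. In electronic energy in the gas phase, the change from B3LYP-D3(BJ)/def2-SVP to B3LYP/6-31G(d)//B3LYP-D3(BJ)/def2-SVP moves the barrier, counted from the reactant at its lowest located minimum, by 0.6 kcal/mol, which counts as about the same. In electronic energy in the gas phase, the change from B3LYP-D3(BJ)/def2-SVP to M06-2X/6-31G(d)//B3LYP-D3(BJ)/def2-SVP moves the barrier, counted from the reactant at its lowest located minimum, by 0.5 kcal/mol, which counts as about the same. In electronic energy in the gas phase, the change from B3LYP-D3(BJ)/def2-SVP to ωB97X-D/def2-TZVP//B3LYP-D3(BJ)/def2-SVP moves the barrier, counted from the reactant at its lowest located minimum, by 0.2 kcal/mol, which counts as about the same.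

The continuum models come last. Going from the gas phase to a conductor-like polarizable continuum model of acetonitrile at B3LYP-D3(BJ)/def2-SVP, in electronic energy, moves the barrier, counted from the reactant at its lowest located minimum, by 0.7 kcal/mol, which counts as about the same. Going from the gas phase to the SMD (solvation model based on density) continuum model of acetonitrile at B3LYP-D3(BJ)/def2-SVP, in electronic energy, moves the barrier, counted from the reactant at its lowest located minimum, by 0.8 kcal/mol, which counts as about the same. The other solvent gets the same two models. Going from the gas phase to a conductor-like polarizable continuum model of toluene at B3LYP-D3(BJ)/def2-SVP, in electronic energy, moves the barrier, counted from the reactant at its lowest located minimum, by 0.4 kcal/mol, which counts as about the same. Going from the gas phase to the SMD (solvation model based on density) continuum model of toluene at B3LYP-D3(BJ)/def2-SVP, in electronic energy, moves the barrier, counted from the reactant at its lowest located minimum, by 0.5 kcal/mol, which counts as about the same.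

That leaves the place where the step leads. The step has a -63.1 kcal/mol reaction energy in electronic energy between the minima at the two ends of the path at ωB97M-V/def2-TZVP//B3LYP-D3(BJ)/def2-SVP in the gas phase. It also shows a -56.3 kcal/mol reaction energy in electronic energy between the minima at the two ends of the path at B3LYP-D3(BJ)/def2-SVP in the gas phase.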